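Start with the frontier orbital energies of the two molecules in `C1C[C:9](=[O+:3][O-:5])C1.C1CC(C[SH:1])C1>>C1CC(C[S:1][C:9]2([O:3][OH:5])CCC2)C1`. Here partner A is `[O-:5][O+:3]=[C:9]1CCC1`, which bears O3, O5 and C9, and partner B is `[SH:1]CC1CCC1`, which bears S1 and H1. The orbitals of the first molecule are the HOMO of partner A at -6.0 eV at B3LYP-D3(BJ)/def2-SVP and the LUMO of partner A at -1.9 eV at B3LYP-D3(BJ)/def2-SVP. Beside them stand the HOMO of partner B at -6.3 eV at B3LYP-D3(BJ)/def2-SVP and the LUMO of partner B at 0.7 eV at B3LYP-D3(BJ)/def2-SVP. As drawn, from left to right, this step is an addition of the S-H bond of a single thiol molecule across a carbonyl oxide, computed in the gas phase.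

Two pairings of a filled and an empty orbital are open between the partners: the HOMO of one with the LUMO of the other. Which pairing has the narrower gap? The gap from the HOMO of partner B to the LUMO of partner A at B3LYP-D3(BJ)/def2-SVP, 4.4 eV, is smaller than the gap from the HOMO of partner A to the LUMO of partner B at B3LYP-D3(BJ)/def2-SVP, 6.8 eV.

Does charge then move in that direction on the way to the saddle point, and how much? One word on terms comes in here: by bond order is meant the Wiberg bond order in the IAO basis, by charge the IAO charge, at B3LYP-D3(BJ)/def2-SVP. In the calculation, partner B has given up 0.05 e of charge at the transition state, and partner A has taken up 0.05 e of charge at the transition state.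

Now read the drawn structures. On the left, C9 carries a double bond to O3, which bears a positive formal charge, and O3 is bonded to O5, which bears a negative formal charge. In partner B, S1 holds H1 and sits on a methylene group. Both partners carry a four-membered ring. C9-S1 forms, O5-H1 forms and S1-H1 breaks, while C9-O3 drops to a single bond. Do these changes belong to a single event? The path has a single stage.

What does the saddle point look like? The optimised structure has 2.63 Å for C9-S1 and 1.65 Å for O5-H1 and 1.43 Å for S1-H1 at the transition state. It also has a single imaginary frequency of 217i cm-1. Which bond carries the motion across the saddle point? In that mode, O5-H1 makes up 65% of the stretching of the three forming and breaking bonds in the imaginary mode.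

How far has each bond come? C9-S1 stands at 23% of its change in bond order at the transition state, O5-H1 stands at 16% of its change in bond order, and S1-H1 stands at 15% of its change in bond order. For the two bonds to H1, O5-H1 and S1-H1 are about equally far along at the transition state, and along the path O5-H1 and S1-H1 change together. Over all three, the three forming and breaking bonds have made 18% of their change in bond order on average at the transition state, and the transition state is early.

What does it cost to bend each partner into this shape? Here the level is ωB97X-D/def2-TZVP//B3LYP-D3(BJ)/def2-SVP in the gas phase, energies are told in electronic energy and a barrier is measured from the complex of the two partners, save where something else is named. The electronic distortion energy of partner A at B3LYP-D3(BJ)/def2-SVP in the gas phase, 7.1 kcal/mol, is larger than that of partner B, 2.7 kcal/mol. Against that cost stands an electronic interaction energy of -22.4 kcal/mol between the two distorted partners at the transition state at B3LYP-D3(BJ)/def2-SVP in the gas phase.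

How high is the barrier? The calculation gives a 4.4 kcal/mol barrier in electronic energy above the complex of the two partners at ωB97X-D/def2-TZVP//B3LYP-D3(BJ)/def2-SVP in the gas phase. And where does the step end? It closes with a reaction energy that comes to -36.1 kcal/mol in electronic energy between the minima at the two ends of the path at ωB97X-D/def2-TZVP//B3LYP-D3(BJ)/def2-SVP in the gas phase.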